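I look at the drawing first: `C1C[N+:7]([O-:5])=[CH:3]C1.C[C:4](C)=[CH:8]CC#N>>C[C:4]1(C)[C@@H:3]2CCC[N:7]2[O:5][C@H:8]1CC#N`. C8 bears the cyanomethyl group. C4 bears two methyl groups. C3 sits in the ring of `[O-:5][N+:7]1=[CH:3]CCC1`, bonded to N7, and N7 carries O5. I count the changes. C3-C4 forms, and O5-C8 forms. C3-N7 drops to a single bond, and C4-C8 drops to a single bond.

The other member replaces the cyanomethyl group with a trifluoromethyl group: `C[C:4](C)=[CH:8]C(F)(F)F`. That group stands on C8 as well. So the change sits directly on an atom that gains a bond. In the cyanomethyl member a methylene stands between the cyano group and C8. In the trifluoromethyl member no such spacer exists.

The forecaster reasoned that an electron-poor alkene would be the better partner. The forecaster argued that a trifluoromethyl group on C8 would withdraw electron density strongly. It reasoned that the methylene would insulate C8 from the cyano group. The forecaster expected the trifluoromethyl member to have the lower barrier, and it expected a clear gap between the two.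

Here the level is ωB97M-V/def2-TZVP//B3LYP-D3(BJ)/def2-SVP in the gas phase, energies are told in electronic energy and a barrier is measured from the separated molecules, save where something else is named. Concerning the order of the two members, the blind forecast that the trifluoromethyl member would have the lower barrier does not hold: the barrier in electronic energy above the separated molecules at ωB97M-V/def2-TZVP//B3LYP-D3(BJ)/def2-SVP in the gas phase for the cyanomethyl member, 13.3 kcal/mol, is lower than that for the trifluoromethyl member, 14.9 kcal/mol. The blind forecast of 3.0 kcal/mol for the gap by which the trifluoromethyl member would lie below the other, both barriers taken in electronic energy above the separated molecules at ωB97M-V/def2-TZVP//B3LYP-D3(BJ)/def2-SVP in the gas phase, came out 4.6 kcal/mol too large. With the group on C8 as the one change, the barrier in electronic energy above the separated molecules at ωB97M-V/def2-TZVP//B3LYP-D3(BJ)/def2-SVP in the gas phase of the cyanomethyl member lies 1.6 kcal/mol below that of the trifluoromethyl member.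

Now I go to the transition states. Charges are IAO charges and bond orders are Wiberg bond orders in the IAO basis, at B3LYP-D3(BJ)/def2-SVP. The group stands on C8, so I start with O5-C8. The charge on C8 at the transition state of the trifluoromethyl member, -0.14 e, is more negative than that at the transition state of the cyanomethyl member, -0.07 e. At the other end of that bond, the cyanomethyl member has a charge of -0.42 e on O5 at the transition state of the cyanomethyl member. The trifluoromethyl member has a charge of -0.40 e on O5 at the transition state of the trifluoromethyl member. I turn to the remaining measures. The two members are about the same in the mean share of their change in bond order that the two forming bonds have made, the charge on C3, the charge on C4 and the synchronicity, all at the transition state. The transition state is central in both members.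

Where does the step end? The reaction energy in electronic energy between the separate, relaxed molecules of the two sides at ωB97M-V/def2-TZVP//B3LYP-D3(BJ)/def2-SVP in the gas phase for the cyanomethyl member, -32.5 kcal/mol, is lower than that for the trifluoromethyl member, -29.2 kcal/mol.

One more look, at the level of the geometries. The barrier in electronic energy above the separated molecules at B3LYP-D3(BJ)/def2-SVP in the gas phase for the trifluoromethyl member, 9.1 kcal/mol, is higher than that for the cyanomethyl member, 7.9 kcal/mol.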